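Which groups sit on or next to the reacting atoms of `C[Se@:4](=[O:2])[C:9](C)(C)[CH2:6]C1CCC1>>C[Se:4][OH:2].C[C:9](C)=[CH:6]C1CCC1`?

As drawn, from left to right, this step is a selenoxide syn elimination.

What stands on the left? One molecule, a selenoxide. Se4 is drawn as a stereocentre, with a methyl group, a double bond to the oxygen O2, and a single bond to C9. C9 is a quaternary carbon: it bears two methyl groups besides Se4 and C6. C6 is a methylene carbon next to it, and it holds H6 and a cyclobutyl group.

What stands on the right? Two molecules. The smaller one is a methyl selenium compound with a hydroxyl group, made up of O2 and the former H6, on Se4. Its selenium atom has no stereo mark, and its link to O2 is drawn single. The larger one is a trisubstituted alkene. Two methyl groups stand on one alkene carbon, C9, and the cyclobutyl group on the other, C6.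

Which bonds are gone? Two of them: H6-C6 breaks, and C9-Se4 breaks. They lie on neighbouring carbons, C6 and C9.

Which bonds are new? H6-O2 forms, so H6 ends up on the oxygen of the selenium fragment. C6-C9 rises to a double bond.

Energies, geometries and harmonic frequencies alike come from B3LYP-D3(BJ)/def2-SVP, gas phase; each reaction energy is the difference between the separate, relaxed molecules of the two sides: what the product side has, less what the reactant side has; throughout this class one molecule becomes two; 298.15 K, every species an ideal gas at 1 atm.

This step's reaction energy: 1.6 kcal/mol in electronic energy, -14.7 kcal/mol in free energy; the correction is -16.3 kcal/mol.

The entropy term alone comes to -14.6 kcal/mol: two molecules move and turn freely where one did, and what was vibration is now free motion; zero-point energy and thermal enthalpy make up the other -1.7 kcal/mol of the correction.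

For the 8,144 computed steps of whatever class in which one molecule becomes two, the largest with 24 non-hydrogen atoms, -15.1 kcal/mol is the median correction, and from -17.1 kcal/mol to -13.3 kcal/mol lie four in five; without a class to go by, the estimate is the electronic reaction energy less 15.1 kcal/mol, give or take 2.0 kcal/mol. That margin comes from the steps counted, most of which lose a small molecule, and does not hold for every class: many steps that split a molecule take off about 18 kcal/mol.

The 106 steps counted for this class have their median correction at -15.1 kcal/mol, and four in five of the corrections lie between -16.4 kcal/mol and -14.1 kcal/mol; the step told here stands inside that range.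

The finer rule puts the reaction energy in free energy of a further step of the class at its electronic reaction energy less 15.1 kcal/mol, margin 1.3 kcal/mol (how far that range reaches from its median); a margin here is on the correction alone, not on the reaction energy's own accuracy.

The coarser rule, worked on this step, gives -13.5 kcal/mol where the calculation has -14.7 kcal/mol: 1.2 kcal/mol apart, inside the coarser rule's margin of 2.0 kcal/mol.

The class's rule yields 1.6 kcal/mol less 15.1 kcal/mol, that is -13.5 kcal/mol, and leaves 1.2 kcal/mol to the computed -14.7 kcal/mol: inside the class's margin of 1.3 kcal/mol; here the two rules come equally near.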